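On the page stands `N#C[C:8]1=[CH:4][CH2:2][S:5](=O)(=O)[CH2:6][CH:9]=[CH:10]1>>N#C/[C:8]([CH:4]=[CH2:2])=[CH:10]/[CH:9]=[CH2:6].O=[S:5]=O`. The forecaster thought that the sulfonyl group would leave as sulfur dioxide while C2 and C6 became the terminal carbons of a conjugated triene. The step drawn here, read from left to right, is a cheletropic loss of sulfur dioxide from a 2,7-dihydrothiepine 1,1-dioxide to a hexa-1,3,5-triene whose middle double bond is cis along the chain.

What do the structures themselves settle? The reactant is a seven-membered ring that holds a sulfonyl group. S5 is joined to the two methylene carbons C2 and C6, and the cyano group stands on C8. C2-S5 and C6-S5 break. C2-C4, C8-C10 and C9-C6 rise to double bonds, while C4-C8 and C10-C9 drop to single bonds.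

How high should the climb be? The forecaster reasoned that the sulfonyl group would be a good leaving unit. It argued that developing conjugation should ease the step further. It expected a barrier that moderately elevated temperature could overcome without catalysis.

Which carbon-sulfur bond should stretch further? The forecaster reasoned that C2 would take on allylic character through C4 and C8 as C2-S5 stretched. It expected the cyano group on C8 to stabilize that build-up, so C2-S5 should stretch further than C6-S5. The forecaster judged that orbital symmetry would keep both bonds substantially engaged at the saddle point, so the difference between them should stay modest. Both bonds should be stretched well past their normal length and should still be far from broken.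

What should the transition state look like? The forecaster concluded from a strongly favourable reaction and partly broken bonds that the transition state should be central.

Now to the climb itself. The level is ωB97M-V/def2-TZVP//B3LYP-D3(BJ)/def2-SVP in the gas phase and the energies are given in free energy (low modes after Grimme, 1 M), unless something else is named; a barrier is counted from the minimum at the reactant end of the path. The computed climb comes out as a 33.0 kcal/mol barrier in free energy (low modes after Grimme, 1 M) above the minimum at the reactant end of the path at ωB97M-V/def2-TZVP//B3LYP-D3(BJ)/def2-SVP in the gas phase. The blind forecast of 26.0 kcal/mol for the barrier in free energy (low modes after Grimme, 1 M) above the minimum at the reactant end of the path at ωB97M-V/def2-TZVP//B3LYP-D3(BJ)/def2-SVP in the gas phase came out 7.0 kcal/mol too low.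

Where does the path end? The calculation arrives at a reaction energy in free energy (low modes after Grimme, 1 M) between the minima at the two ends of the path at ωB97M-V/def2-TZVP//B3LYP-D3(BJ)/def2-SVP in the gas phase that comes to 14.1 kcal/mol. At this level and between these minima the step is uphill, so the forecaster's guess of a strongly favourable reaction does not hold.

What lies between the two ends? The path has a single stage. The saddle point carries a single imaginary frequency of 264i cm-1. Of the stretching of the two breaking bonds in the imaginary mode, C2-S5 makes up 36%.

How far do the two carbon-sulfur bonds stretch? The optimised structure starts from C2-S5 at 1.86 Å at the reactant end of the path and C6-S5 at 1.85 Å. Next comes C2-S5 at 2.48 Å at the transition state. The forecast of 2.45 Å for C2-S5 came out 0.03 Å too short, which counts as a hit. Beside it stands C6-S5 at 2.30 Å. The forecast of 2.25 Å for C6-S5 came out 0.05 Å too short, which counts as a hit.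

What, then, does the transition state look like? By bond order is meant the Wiberg bond order in the IAO basis, by charge the IAO charge, at B3LYP-D3(BJ)/def2-SVP. The carbon chain shows C2-C4 with a bond order of 1.59 at the transition state, C8-C10 with a bond order of 1.43 and C9-C6 with a bond order of 1.47. The remaining two chain bonds stand as C4-C8 with a bond order of 1.25 and C10-C9 with a bond order of 1.36. The two carbon-sulfur bonds appear as C2-S5 with a bond order of 0.21 and C6-S5 with a bond order of 0.31. C2-S5 has covered 70% of the way to its product bond order, and C6-S5 has covered 60% of the way to its product bond order. On average the two breaking bonds stand at 65% of their change in bond order. The blind forecast that the transition state would be central does not hold: this is a late transition state.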